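In `C[C:9](/[CH:5]=[C:4](/c1ccc(Br)cc1)[CH:6]=[CH2:8])=[C:1]=O>>C[C:9]1=[CH:5][C:4](c2ccc(Br)cc2)=[CH:6][CH2:8][C:1]1=O`, C9 bears a methyl group and is doubly bonded to C1, the carbon that also carries the oxygen, while C4 bears a para-bromophenyl group and a vinyl arm that runs through C6 to the methylene end C8. C5 carries a hydrogen and links C9 to C4. The step drawn here, read from left to right, is a six-electron ring closure of a dienylketene to a cyclohexa-2,4-dienone. The ring of `C[C:9]1=[CH:5][C:4](c2ccc(Br)cc2)=[CH:6][CH2:8][C:1]1=O` has six atoms. The one bond drawn as new is C1-C8, which joins the carbonyl carbon to the methylene end of the chain. Around the ring, the drawing redistributes the remaining bonds: C9-C5 rises to a double bond, C4-C6 rises to a double bond, C1-C9 drops to a single bond, C5-C4 drops to a single bond and C6-C8 drops to a single bond. The carbon-oxygen bond is drawn double on both sides.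

The charges are IAO charges and the bond orders are of Wiberg's kind, in the IAO basis, at B3LYP-D3(BJ)/def2-SVP. How far apart are C1 and C8 at the saddle point, and how much of the new bond exists there? Have the bonds of the chain moved along with it? Does charge pass between the two ends of the new bond?

The optimised saddle point has a C1-C8 distance of 2.23 Å at the transition state, set against a C1-C8 distance of 1.52 Å at the product end of the path. The new bond shows a bond order of 0.26 for C1-C8 at the transition state, and C1-C8 has covered 25% of the way to its product bond order. In the chain, the same structure shows a bond order of 1.28 for C9-C5 and a bond order of 1.20 for C4-C6. The three chain bonds drawn double in the reactant stand at a bond order of 1.43 for C1-C9, a bond order of 1.50 for C5-C4 and a bond order of 1.64 for C6-C8. The transition state is early. Along the path the bonds change in one stage. For the carbonyl end of the new bond, the calculation places C1 with a charge of 0.43 e at the reactant end of the path and C1 with a charge of 0.39 e at the transition state. At the methylene end stand C8 with a charge of -0.28 e at the reactant end of the path and C8 with a charge of -0.32 e at the transition state.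

How high is the climb to this saddle point? Energies are given in free energy (harmonic, 1 atm) at ωB97M-V/def2-TZVP//B3LYP-D3(BJ)/def2-SVP in the gas phase, unless something else is named, and a barrier is counted from the minimum at the reactant end of the path. On the geometries optimised at B3LYP-D3(BJ)/def2-SVP, the saddle point's and those of the minima on both sides, the barrier in free energy (harmonic, 1 atm) above the minimum at the reactant end of the path in the gas phase comes to 7.0 kcal/mol at B3LYP-D3(BJ)/def2-SVP, 8.0 kcal/mol at B3LYP-D3(BJ)/def2-TZVP, 6.8 kcal/mol at PBE0-D3(BJ)/def2-TZVP, 9.9 kcal/mol at ωB97X-D/def2-SVP and 10.7 kcal/mol at ωB97M-V/def2-TZVP. And with a continuum around the molecule? Going from the gas phase to the SMD (solvation model based on density) continuum model of acetonitrile at B3LYP-D3(BJ)/def2-SVP, in electronic energy, moves the barrier, counted from the minimum at the reactant end of the path, by 0.7 kcal/mol, which counts as about the same. Where does the step end? The path finishes at the ring with a reaction energy of -30.7 kcal/mol in free energy (harmonic, 1 atm) between the minima at the two ends of the path at ωB97M-V/def2-TZVP//B3LYP-D3(BJ)/def2-SVP in the gas phase.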